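`C[C:9](=[O:4])[CH:5]=[C:1]=[O:8].Br[C:3]#[CH:6]>>C[c:9]1[o:4][c:3](Br)[cH:6][c:1](=[O:8])[cH:5]1`

`C[C:9](=[O:4])[CH:5]=[C:1]=[O:8].FC(F)(F)[C:3]#[CH:6]>>C[c:9]1[o:4][c:3](C(F)(F)F)[cH:6][c:1](=[O:8])[cH:5]1`

The pair shown is made of two reactions of a single class: each time, from left to right as drawn, a [4+2] cycloaddition of an alpha-oxoketene with an alkyne to a 4H-pyran-4-one.

One thing separates the two reactions: the bromo member has a bromine atom on the alkyne where the trifluoromethyl member has a trifluoromethyl group. The left-hand side of each holds two separate molecules. One is common to both members: the alpha-oxoketene, in which the ketone carbon C9 bears O4 and is joined through C5 to the ketene carbon C1, which bears O8. The other is the terminal alkyne, with C3 triply bonded to C6 and a hydrogen on C6. The right-hand side of each holds one molecule, built on a six-membered ring of five carbons and one oxygen.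

Two new bonds close that ring: O4-C3 and C1-C6. No bond is lost outright. O4-C9 drops to a single bond, C5-C1 drops to a single bond, and C9-C5 rises to a double bond. C3-C6 is triple on the left-hand side and double on the right-hand side. The changed group sits on C3 on both sides, directly on an atom whose bonds change: on the left-hand side C3 is an alkyne carbon, and on the right-hand side it is the ring carbon bonded to O4. Counted along the ring, C1 lies two bonds from C3, with C6 between them.

Gas phase and electronic energy are common to the four reaction energies; the four numbers rest on the structures optimised at B3LYP-D3(BJ)/def2-SVP; a reaction energy is, for both members, the difference between the separate, relaxed molecules of the two sides, left-hand side subtracted from right-hand side; lower means further towards the negative; at 1.0 kcal/mol or less apart, two reaction energies are too close to call.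

Taken at B3LYP-D3(BJ)/def2-SVP, the reaction energy is -67.0 kcal/mol in the bromo member's case and -66.6 kcal/mol in the trifluoromethyl member's: a difference of 0.4 kcal/mol, too close to call.

The reaction energies at B3LYP-D3(BJ)/def2-TZVP are -60.3 kcal/mol (the bromo member) and -58.4 kcal/mol (the trifluoromethyl member); the two differ by 1.9 kcal/mol, with the bromo member the lower.

The trifluoromethyl member's reaction energy less the bromo member's equals the energy of an exchange on paper, in which the trifluoromethyl member's reaction runs forwards and the bromo member's backwards.

Putting B3LYP-D3(BJ)/def2-TZVP in place of B3LYP-D3(BJ)/def2-SVP shifts the bromo member's reaction energy by +6.7 kcal/mol and the trifluoromethyl member's by +8.2 kcal/mol; with its sign, the difference is +0.4 kcal/mol before and +1.9 kcal/mol after the change, 1.5 kcal/mol apart.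

From 229 reactions of this class 333 pairs were formed and counted: the median shift of a reaction energy is 7.8 kcal/mol in size, the median change of a difference 0.3 kcal/mol; eight in ten differences change by 0.7 kcal/mol or less; a lower member can be named at B3LYP-D3(BJ)/def2-SVP in 217 pairs: at B3LYP-D3(BJ)/def2-TZVP the same member is lower in 210, the other in none, and the call is too close in 7; this pair is one of the pairs counted for the class.

If a pair is a new one of this class, the difference at B3LYP-D3(BJ)/def2-SVP serves as the estimate at B3LYP-D3(BJ)/def2-TZVP, to within 0.7 kcal/mol eight times out of ten; the lower member stays the lower in 210 of 217 pairs that can be ranked; one reaction energy alone shifts by 7.8 kcal/mol in the median, at least double the 0.3 kcal/mol of a difference; the accuracy of either level is not what these counts test.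

In this pair the difference changes by 1.5 kcal/mol, outside the rule's 0.7 kcal/mol; the call is too close at B3LYP-D3(BJ)/def2-SVP; at B3LYP-D3(BJ)/def2-TZVP the lower reaction energy belongs to the bromo member.

How often such an estimate holds was counted on some computed cases of the class; for further cases it may hold less often.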